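`O=[S:7]1(=O)[CH2:4][CH:5]=[C:2](c2ccc(Cl)cc2)[CH2:9]1`

C4-S7 and C9-S7 are the two bonds that have to break in `O=[S:7]1(=O)[CH2:4][CH:5]=[C:2](c2ccc(Cl)cc2)[CH2:9]1>>O=[S:7]=O.Clc1ccc([C:2]([CH:5]=[CH2:4])=[CH2:9])cc1`. As drawn, from left to right, this step is a cheletropic loss of sulfur dioxide from a 3-sulfolene to a diene. The starting material is a five-membered ring of one sulfur and four carbons. The sulfur, S7, carries two oxygens, each drawn with a double bond, and it is tied into the ring through the methylene carbons C4 and C9. The carbon chain between those two methylenes runs from C4 to C5, from C5 to C2 and from C2 to C9. C5 carries one hydrogen and is drawn double-bonded to C2. C2 has no hydrogen; its substituent is a para-chlorophenyl group. The product side holds two separate molecules. One is sulfur dioxide, `O=[S:7]=O`, in which S7 has only its two oxygens as partners. The other is the open-chain diene `[CH2:4]=[CH:5][C:2](=[CH2:9])c1ccc(Cl)cc1`, with C4 and C9 as its two ends and C2, bearing the aryl group, as an inner carbon. C4-C5 rises to a double bond. C2-C9 rises to a double bond. C5-C2 drops to a single bond. The two levels differ in how the energy is computed, not in the structures: the geometries are those of B3LYP-D3(BJ)/def2-SVP; the energies are electronic, in the gas phase; a reaction energy is the difference between the separate, relaxed molecules of the two sides. At B3LYP-D3(BJ)/def2-SVP this step's reaction energy is 9.3 kcal/mol; at B3LYP-D3(BJ)/def2-TZVP it is 14.5 kcal/mol: a shift of +5.2 kcal/mol. In this class, with 493 steps counted, shifts run from +2.3 kcal/mol to +5.6 kcal/mol in eight cases of ten, with a median of +4.1 kcal/mol; this step, one of those counted, lies inside that span. On a further step of the class, add 4.1 kcal/mol to its reaction energy at B3LYP-D3(BJ)/def2-SVP to estimate the one at B3LYP-D3(BJ)/def2-TZVP; 1.8 kcal/mol is the margin, that span's farthest reach from its median; that margin is on the change of level alone. Applied to this step, the rule turns 9.3 kcal/mol into 13.4 kcal/mol (plus 4.1 kcal/mol); at B3LYP-D3(BJ)/def2-TZVP the calculation gives 14.5 kcal/mol, a gap of 1.1 kcal/mol, inside the margin.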